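A: The forecaster could see the structures and the bonds that change, and it could see no number from the calculation. The step as drawn is `COc1ccccc1[C:5]([CH2:3][O:9][CH:6]=[CH2:7])=[CH2:2]>>COc1ccccc1[C:5](=[CH2:3])[CH2:2][CH2:7][CH:6]=[O:9]`.

B: Read the left side for me. What is joined to what?

A: C5 bears an aryl ring carrying a methoxy group, a double bond to C2 and a single bond to C3. C3 is joined to O9, and O9 is joined to C6, which has a double bond to C7. On the right side C7-C2 forms and O9-C3 breaks. C6-O9 rises to a double bond and C3-C5 rises to a double bond, while C7-C6 and C5-C2 each drop to a single bond. As drawn, from left to right, this step is a Claisen-type [3,3]-sigmatropic rearrangement of an allyl vinyl or allyl aryl ether, sulfide or amine.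

B: What would someone make of the height of the barrier from that alone?

A: The forecaster reasoned that nothing on C6 or C7 would speed the step. It reasoned that the barrier should sit close to that of an unsubstituted allyl vinyl ether. The forecaster judged that conjugation with the aryl ring should lower it slightly.

B: And the two distances that matter?

A: The forecaster pictured the breaking oxygen-carbon bond as stretched and the new carbon-carbon distance as still long. It reasoned that the aryl group on C5 would make both a little longer than in the parent, on the mistaken premise that positive character on the allyl fragment would spread into the ring; such charge lies on the end carbons, C2 and C3, and not on the middle carbon that bears the ring.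

B: What look did it give the transition state?

A: The forecaster concluded that the bond orders would be neither reactant-like nor product-like, and that the transition state would be central.

B: Now the calculation. What kind of structure sits between the two sides?

A: The reacting atoms form a ring of six atoms, a chair. The optimised structure has a single imaginary frequency of 463i cm-1, and along the path the bonds change in one stage.

B: Take the new bond.

A: The product has C7-C2 measuring 1.54 Å at the product end of the path. The calculation then places C7-C2 measuring 2.35 Å at the transition state. The forecast of 2.28 Å for C7-C2 is 0.07 Å shorter than the calculated value and counts as a hit.

B: And the bond that breaks?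

A: The reactant has O9-C3 measuring 1.43 Å at the reactant end of the path. The computed saddle point then shows O9-C3 measuring 1.90 Å at the transition state. The forecast of 1.97 Å for O9-C3 is 0.07 Å longer than the calculated value and counts as a hit. For what comes next, bond orders are Wiberg bond orders in the IAO basis and charges are IAO charges, at B3LYP-D3(BJ)/def2-SVP.

B: How far have the bonds come?

A: The optimised structure carries a C7-C2 bond order of 0.31 at the transition state and an O9-C3 bond order of 0.46. C7-C2 has made 31% of its change in bond order, and O9-C3 has made 51% of its change in bond order. On average the two forming and breaking bonds stand at 41% of their change in bond order. The blind forecast that the transition state would be central holds: the saddle point is central.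

B: What of the imaginary mode and the other bonds of the ring?

A: At the transition state, C7-C2 is less advanced than O9-C3. In the mode itself, C7-C2 makes up 43% of the stretching of the two forming and breaking bonds in the imaginary mode, and O9-C3 makes up 57% of the stretching of the two forming and breaking bonds in the imaginary mode. Around the ring the calculation has a C6-O9 bond order of 1.36 at the transition state and a C3-C5 bond order of 1.33. Beside these stand a C7-C6 bond order of 1.54 and a C5-C2 bond order of 1.50.

B: Then the energies. What does the whole step release?

A: Here the level is ωB97M-V/def2-TZVP//B3LYP-D3(BJ)/def2-SVP in the gas phase, energies are told in free energy (low modes after Grimme, 1 atm) and a barrier is measured from the reactant at its lowest located minimum, save where something else is named. The two ends of the step are separated by a reaction energy of -18.0 kcal/mol in free energy (low modes after Grimme, 1 atm) between the reactant and the product, each at its lowest located minimum at ωB97M-V/def2-TZVP//B3LYP-D3(BJ)/def2-SVP in the gas phase.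

B: And how high is the climb?

A: Level after level on the same structures (the saddle point and the minima on both sides, from B3LYP-D3(BJ)/def2-SVP), the barrier in free energy (low modes after Grimme, 1 atm) above the reactant at its lowest located minimum in the gas phase reads 26.1 kcal/mol at B3LYP-D3(BJ)/def2-SVP, 26.5 kcal/mol at B3LYP/6-31G(d), 30.7 kcal/mol at M06-2X/6-31G(d), 30.4 kcal/mol at ωB97X-D/6-311+G(d,p) and 30.9 kcal/mol at ωB97M-V/def2-TZVP. The blind forecast of 28.0 kcal/mol for the barrier in free energy (low modes after Grimme, 1 atm) above the reactant at its lowest located minimum at ωB97M-V/def2-TZVP//B3LYP-D3(BJ)/def2-SVP in the gas phase lies 2.9 kcal/mol under the calculated value.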